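`O=[N+]([O-])c1cccc(=[S:3])[nH:6]1.[OH2:7]`

Look with me at one position on a six-membered ring: the ring carbon bonded to N6, whose other ring neighbour is the carbon that carries S3. On that carbon the series tries a nitro group, a methyl group, a fluoro group and a tert-butyl group.

Start with the nitro member as drawn, `O=[N+]([O-])c1cccc(=[S:3])[nH:6]1.[OH2:7]>>O=[N+]([O-])c1cccc([SH:3])[n:6]1.[OH2:7]`. What do you see on the left? H6 sits on the ring nitrogen N6, S3 is doubly bonded to a ring carbon, and a water molecule brings O7 with H7 on it. On the right, sulfur carries a hydrogen, the ring nitrogen carries none, and a new water molecule stands beside the ring. Which bonds change? H6-N6 breaks and O7-H7 breaks, and H6-O7 forms and S3-H7 forms. Two bonds form and two break in the same step, and all four members share this.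

What differs, then? You can read it off the reactants, and the useful question is which atom joins the group to the ring. In `Cc1cccc(=[S:3])[nH:6]1` and `CC(C)(C)c1cccc(=[S:3])[nH:6]1` that atom is carbon. In `O=[N+]([O-])c1cccc(=[S:3])[nH:6]1` it is nitrogen, drawn with a formal positive charge and with a formal negative charge on one of its oxygens. In `Fc1cccc(=[S:3])[nH:6]1` it is fluorine. In each of them the group stands one ring bond from N6, the atom that gives up H6.

How high is the barrier for this step? The level is ωB97M-V/def2-TZVP//B3LYP-D3(BJ)/ma-def2-SVP (with p functions on hydrogen) in a conductor-like polarizable continuum model of water, the energies are given in electronic energy and a barrier is counted from the separated molecules, unless something else is named; the geometries were optimised in that medium too. Across the four members, in rising order of the barrier in electronic energy above the separated molecules at ωB97M-V/def2-TZVP//B3LYP-D3(BJ)/ma-def2-SVP (with p functions on hydrogen) in a conductor-like polarizable continuum model of water: the nitro member, 5.4 kcal/mol; the fluoro member, 6.5 kcal/mol; the tert-butyl member, 13.4 kcal/mol, and the methyl member, 13.9 kcal/mol, about the same. The series spans a range of 8.5 kcal/mol between the lowest and the highest value of the barrier in electronic energy above the separated molecules at ωB97M-V/def2-TZVP//B3LYP-D3(BJ)/ma-def2-SVP (with p functions on hydrogen) in a conductor-like polarizable continuum model of water in the series.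

What else changes from member to member? Take one quantity at a time, and begin with the reaction energies. In rising order of the reaction energy in electronic energy between the separate, relaxed molecules of the two sides at ωB97M-V/def2-TZVP//B3LYP-D3(BJ)/ma-def2-SVP (with p functions on hydrogen) in a conductor-like polarizable continuum model of water: the fluoro member, -1.0 kcal/mol, and the nitro member, -0.9 kcal/mol, about the same; the tert-butyl member, 7.6 kcal/mol, and the methyl member, 8.0 kcal/mol, about the same. Does the reaction energy go along with the barrier here?

Among the four members, in every pair that differs in both, the lower barrier in electronic energy above the separated molecules at ωB97M-V/def2-TZVP//B3LYP-D3(BJ)/ma-def2-SVP (with p functions on hydrogen) in a conductor-like polarizable continuum model of water goes with the lower reaction energy between the separate, relaxed molecules of the two sides; in one further pair the barrier differs though the reaction energy does not.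

Now step inside the transition state. Charges are IAO charges and bond orders are Wiberg bond orders in the IAO basis, at B3LYP-D3(BJ)/ma-def2-SVP (with p functions on hydrogen). How far has H6 moved off the ring nitrogen? In rising order of the length of H6-N6 at the transition state: the methyl member, 1.49 Å, and the tert-butyl member, 1.49 Å, about the same; the fluoro member, 1.58 Å; the nitro member, 1.64 Å. Does the H6-N6 distance go along with the barrier here?

Among the four members, in every pair that differs in both, the lower barrier in electronic energy above the separated molecules at ωB97M-V/def2-TZVP//B3LYP-D3(BJ)/ma-def2-SVP (with p functions on hydrogen) in a conductor-like polarizable continuum model of water goes with the longer H6-N6 distance at the transition state.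

What about H7, on its way between O7 and S3? In rising order of the length of S3-H7 at the transition state: the methyl member, 1.65 Å, and the tert-butyl member, 1.65 Å, about the same; the fluoro member, 1.73 Å, and the nitro member, 1.73 Å, about the same; in rising order of the length of O7-H7 at the transition state: the fluoro member, 1.16 Å, and the nitro member, 1.16 Å, about the same; the tert-butyl member, 1.22 Å, and the methyl member, 1.23 Å, about the same.

Where on the path do these saddle points stand? The transition state of the fluoro member is central, and the transition state of the nitro member is late. Next, the transition state of the methyl member is late, and the transition state of the tert-butyl member is late. Within one member, how do the bonds compare? H6-N6 is further along than S3-H7 at the transition state of the nitro member, and at the transition state of the nitro member, H6-N6 and H6-O7 are about equally far along.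

Last, turn to the oxygen of the incoming water. In rising order of the charge on O7 at the transition state: the methyl member, -0.62 e, and the tert-butyl member, -0.61 e, about the same; the fluoro member, -0.57 e, and the nitro member, -0.55 e, about the same. Does the charge on O7 go along with the barrier here?

Among the four members, in every pair that differs in both, the lower barrier in electronic energy above the separated molecules at ωB97M-V/def2-TZVP//B3LYP-D3(BJ)/ma-def2-SVP (with p functions on hydrogen) in a conductor-like polarizable continuum model of water goes with the less negative charge on O7 at the transition state; in one further pair the barrier differs though that charge does not.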